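How far have the two new ring bonds come by the time this step reaches its transition state?

Start with the drawing: `C[N-:9][N+:6]#[C:4]C(F)(F)F.CCS(=O)(=O)[C:2]#[N:1]>>CCS(=O)(=O)[c:2]1[n:9](C)[n:6][c:4](C(F)(F)F)[n:1]1`.

The step drawn here, read from left to right, is a 1,3-dipolar cycloaddition of a nitrile imine to a nitrile.

Partner A is `C[N-:9][N+:6]#[C:4]C(F)(F)F`, which bears C4, N6 and N9, and partner B is `CCS(=O)(=O)[C:2]#[N:1]`, which bears N1 and C2.

Reading the structures, partner A brings a three-atom chain, N9, N6 and C4, with the formal negative charge on N9 and the formal positive charge on N6. A methyl group sits on N9, and the trifluoromethyl group sits on C4, which has a triple bond to N6. Partner B brings a two-atom unit, C2 triple-bonded to N1, with the ethylsulfonyl group on C2. Two bonds form: C4-N1 and N9-C2. The product ring has five atoms, running C2, N9, N6, C4, N1 and back to C2.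

Open questions for later me: how long are the two new contacts at the saddle point? Which of the two new bonds has come further? Which partner gives up electrons? What does it cost to bend each partner into shape? Then how high is the climb, and where does the step end?

Lengths come straight from the optimised structure, which has lengths of 2.33 Å for C4-N1 and 2.17 Å for N9-C2 at the transition state. For scale, the path ends with a C4-N1 distance of 1.36 Å at the product end of the path and an N9-C2 distance of 1.35 Å.

For progress I need a convention: charges are IAO charges and bond orders are Wiberg bond orders in the IAO basis, at B3LYP-D3(BJ)/def2-SVP. The two new bonds stand at a C4-N1 bond order of 0.19 at the transition state and an N9-C2 bond order of 0.24. The two forming bonds have made 15% of their change in bond order on average. At the transition state, N9-C2 and C4-N1 are about equally far along. The bonds already present in the partners stand at an N6-N9 bond order of 1.52 at the transition state, a C4-N6 bond order of 2.04 and an N1-C2 bond order of 2.64. The transition state is early, and along the path the bonds change in one stage.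

Next, the electrons. Which way does charge move between the partners? Partner A has given up 0.14 e of charge at the transition state, and partner B has taken up 0.14 e of charge at the transition state. Atom by atom, look at the C4-N1 contact: C4 carries -0.12 e on C4 at the reactant end of the path and -0.01 e on C4 at the transition state, while N1 carries -0.18 e on N1 at the reactant end of the path and -0.24 e on N1 at the transition state.

Now the energies, beginning with the cost of shape. Convention: unless something else is named, an energy here is a free energy (harmonic, 1 M) at ωB97M-V/def2-TZVP on geometries from B3LYP-D3(BJ)/def2-SVP in the gas phase, and a barrier is counted from the separated molecules. The electronic distortion energy of partner A at B3LYP-D3(BJ)/def2-SVP in the gas phase, 11.3 kcal/mol, is larger than that of partner B, 3.2 kcal/mol. Against that cost stands an electronic interaction energy of -18.6 kcal/mol between the two distorted partners at the transition state at B3LYP-D3(BJ)/def2-SVP in the gas phase.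

How high is the climb, then? The calculation gives a barrier of 15.2 kcal/mol in free energy (harmonic, 1 M) above the separated molecules at ωB97M-V/def2-TZVP//B3LYP-D3(BJ)/def2-SVP in the gas phase.

And the end of the step? It closes with a reaction energy of -79.8 kcal/mol in free energy (harmonic, 1 M) between the separate, relaxed molecules of the two sides at ωB97M-V/def2-TZVP//B3LYP-D3(BJ)/def2-SVP in the gas phase.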